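What barrier and what transition state belong to the step `O=c1o[cH:4][cH:5][cH:7][cH:8]1.c1cc([CH:1]=[CH2:2])ccn1>>O=C1O[C@H:4]2[CH:5]=[CH:7][C@@H:8]1[CH2:2][C@H:1]2c1ccncc1`?

The forecaster could see the structures, the bonds that change, the level, the medium and what was asked, and it could see no number of the calculation. As drawn, from left to right, this step is a Diels-Alder reaction of a 2-pyrone with an alkene. Partner A is `O=c1[cH:8][cH:7][cH:5][cH:4]o1`, which bears C4, C5, C7 and C8, and partner B is `[CH2:2]=[CH:1]c1ccncc1`, which bears C1 and C2. The structures show the following. C4 carries the ring oxygen of partner A, and C8 is bonded to the carbonyl carbon. C1 carries the pyridine ring of partner B, and C2 is the terminal methylene end. Two bonds form, C8-C2 and C4-C1. The drawn product is bicyclic, with three bridges between C4 and C8: the ester group, C5 and C7 joined by a double bond, and the two carbons of partner B.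

The forecaster reasoned that both partners were poor in electrons and that no strong polarization should skew the step. It reasoned that the bond from C4 to the more substituted C1 would be the longer, less developed one. The forecaster thought that the bond from C8 to the terminal carbon C2 would be shorter and more advanced. For the barrier, the forecaster argued that partner A would have to give up part of the stabilization of its ring. It reasoned that neither partner would activate the other strongly. The forecaster expected dispersion and conjugation with the pyridine ring to help a little. The forecaster concluded that the transition state would be early since the forming bonds should still be long and partner A should have changed shape only slightly.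

Now the calculation, beginning with the geometry. The path has a single stage. Its saddle point carries a single imaginary frequency of 489i cm-1. The optimised structure has C8-C2 measuring 2.13 Å at the transition state; the forecast of 2.15 Å for C8-C2 came out 0.02 Å too long, which counts as a hit. The remaining forming bond shows C4-C1 measuring 2.25 Å; the forecast of 2.45 Å for C4-C1 came out 0.20 Å too long. C4-C1 at the transition state, 2.25 Å, is longer than C8-C2, 2.13 Å. The yardstick for these two lengths is C8-C2 measuring 1.56 Å at the product end of the path and C4-C1 measuring 1.56 Å.

Next comes the motion across the saddle point. C8-C2 makes up 49% of the stretching of the two forming bonds in the imaginary mode, and C4-C1 makes up 51% of the stretching of the two forming bonds in the imaginary mode.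

The bond orders are the next matter. The charges are IAO charges and the bond orders are of Wiberg's kind, in the IAO basis, at B3LYP-D3(BJ)/def2-SVP. On that footing the two new contacts carry a C8-C2 bond order of 0.44 at the transition state and a C4-C1 bond order of 0.35. The ring of partner A has a C7-C5 bond order of 1.50, a C8-C7 bond order of 1.32 and a C5-C4 bond order of 1.35. The vinyl bond of partner B stands at a C2-C1 bond order of 1.41. Measured against the whole path, C8-C2 has made 45% of its change in bond order, and C4-C1 has made 37% of its change in bond order. The two forming bonds have made 41% of their change in bond order on average.

This brings the answer to the place of the saddle point on the path. The blind forecast that the transition state would be early does not hold: this is a central transition state.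

Energies remain. The level is ωB97M-V/def2-TZVP//B3LYP-D3(BJ)/def2-SVP in the gas phase and the energies are given in electronic energy, unless something else is named; a barrier is counted from the complex of the two partners. The orbitals of the two molecules come before any barrier. Partner A has the HOMO of partner A at -6.7 eV at B3LYP-D3(BJ)/def2-SVP and the LUMO of partner A at -1.9 eV at B3LYP-D3(BJ)/def2-SVP. Partner B has the HOMO of partner B at -7.0 eV at B3LYP-D3(BJ)/def2-SVP and the LUMO of partner B at -1.6 eV at B3LYP-D3(BJ)/def2-SVP. The gap from the HOMO of partner A to the LUMO of partner B at B3LYP-D3(BJ)/def2-SVP, 5.1 eV, and the gap from the HOMO of partner B to the LUMO of partner A at B3LYP-D3(BJ)/def2-SVP, 5.1 eV, are about the same.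

Reshaping the two molecules for the saddle point comes at a price. The electronic distortion energy of partner A at B3LYP-D3(BJ)/def2-SVP in the gas phase, 22.5 kcal/mol, is larger than that of partner B, 11.7 kcal/mol. Opposite these costs stands an electronic interaction energy of -19.4 kcal/mol between the two distorted partners at the transition state at B3LYP-D3(BJ)/def2-SVP in the gas phase.

The overall energy balance of the step is a reaction energy in electronic energy between the minima at the two ends of the path at ωB97M-V/def2-TZVP//B3LYP-D3(BJ)/def2-SVP in the gas phase that comes to -22.9 kcal/mol.

Two barriers close the answer. The smaller basis gives a barrier in electronic energy above the separated molecules at B3LYP-D3(BJ)/def2-SVP in the gas phase that comes to 14.9 kcal/mol. The final figure is a barrier in electronic energy above the complex of the two partners at ωB97M-V/def2-TZVP//B3LYP-D3(BJ)/def2-SVP in the gas phase that comes to 25.2 kcal/mol; the blind forecast of 25.0 kcal/mol for the barrier in electronic energy above the complex of the two partners at ωB97M-V/def2-TZVP//B3LYP-D3(BJ)/def2-SVP in the gas phase came out 0.2 kcal/mol too low, which counts as a hit.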